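Let us put on the board what the forecaster could see, and what not. It had the two reactants, `O[CH2:9]O` and `C[C:2](O)=[O:4]`, the product `C[C:2](O)([OH:4])[CH:9](O)O`, and the list of bonds that change. It had no energy, no length and no bond order from any calculation.

We read the drawings ourselves. C9 carries two hydroxyl groups and H9. C2 carries a methyl group, a hydroxyl group and the doubly bonded O4. Between the reactants and the product, C9-C2 forms, H9-O4 forms, C9-H9 breaks, and C2-O4 drops to a single bond. The reacting atoms C9, H9, O4 and C2 make a ring of four atoms at the transition state.

Now the forecast. The forecaster reasoned that a four-membered ring in which an unactivated bond from carbon to hydrogen is given up should cost very much energy, though it was mistaken to call C9-H9 unactivated, as that bond is α to two oxygens. It thought the acid's hydroxyl group would stabilise the carbonyl group and make it a poor electrophile, so that the barrier should be pushed up further. The forecaster argued that the two hydroxyl groups on C9 could stabilise positive or radical character there, which it thought would take a little off the barrier again. For the geometry, the forecaster pictured the hydrogen largely handed over to oxygen, and it expected C9-H9 to be strongly stretched. It expected C9-C2 to be longer than a single bond but clearly bonding. On the look of the transition state, the forecaster reasoned that the stretched bond to hydrogen and a product side that it judged to be the less stable one should outweigh the incomplete carbon-carbon bond, so it guessed late.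

The RGD1 data set reports no path followed from this saddle point at a DFT level; it assigned the saddle point to this reaction with a trained classifier. The saddle point and the energies are the set's: electronic energies at B3LYP-D3/TZVP in the gas phase, each side as the set optimised it, each molecule on its own. Ours, at B3LYP-D3(BJ)/def2-SVP on the set's geometries, are the bond orders (Wiberg, IAO basis) and the IAO charges.

We begin with the geometry of the four-membered ring. For the bond that breaks, the optimised saddle point has C9-H9 at 1.52 Å at the transition state. The forecast of 1.55 Å for C9-H9 was 0.03 Å too long, which counts as a hit. Next to it on the board we write the new carbon-carbon contact, and the structure shows C9-C2 at 2.19 Å. On that distance: the forecast of 1.95 Å for C9-C2 was 0.24 Å too short. The fourth corner is the hydrogen facing oxygen, where we find H9-O4 at 1.21 Å.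

How far has each bond come in bond order? We write the shares under the lengths: C9-H9 stands at 73% of its change in bond order, and C9-C2 stands at 33% of its change in bond order. For the bond to oxygen, H9-O4 stands at 46% of its change in bond order. The carbonyl bond itself appears as C2-O4 with a bond order of 1.13. Averaging over the ring, the three forming and breaking bonds have made 50% of their change in bond order on average. Where the saddle point sits between the two sides is the next question, and here the blind forecast that the transition state would be late does not hold: the saddle point is central.

Last, the energies, which we write at the bottom of the board. For the two sides of the reaction the data set has a reaction energy that comes to -3.8 kcal/mol. For the way back we note a reverse barrier above the product that comes to 80.6 kcal/mol. In the forward direction the calculation gives a 76.9 kcal/mol barrier above the separate reactants. As to this height, the blind forecast of 85.0 kcal/mol for the barrier was 8.1 kcal/mol too high.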